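`CC[C:4](C)=[N+:2]=[N-:7].CC(=O)OC[C:8]#[C:3]C`

C4 carries an ethyl and a methyl group and is doubly bonded to N2, which bears the formal positive charge; N7, at the end of the chain, bears the negative one. In the alkyne, C3 carries a methyl group, and C8 carries a methylene group linked through oxygen to an acetate ester. The step is drawn as `CC[C:4](C)=[N+:2]=[N-:7].CC(=O)OC[C:8]#[C:3]C>>CC[C@:4]1(C)[N:2]=[N:7][C:3](C)=[C:8]1COC(C)=O`. The new bonds are C4-C8 and N7-C3, and the product has a ring of five atoms: C4, N2, N7, C3 and C8.

The step drawn here, read from left to right, is a 1,3-dipolar cycloaddition of a diazo compound to an alkyne.

How hard should it be to close these two bonds? The forecaster reasoned that the alkyne would lack the orbital assistance of an electron-withdrawing group. That should put the barrier above those of activated partners. The forecaster expected a further penalty from the alkyl groups on C4 and the substituents on C3 and C8. It thought the ester oxygen might add a slight inductive stabilization.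

And what should the whole step release? One would expect a carbon-carbon pi bond and the cumulated bonding of the dipole to be traded for two new sigma bonds. The forecaster reasoned that this trade would release energy, and that the quaternary carbon would hold the gain back.

So how high is the barrier? Unless something else is named, barriers are counted from the separated molecules and given in electronic energy, in the gas phase, at ωB97M-V/def2-TZVP//B3LYP-D3(BJ)/def2-SVP. The calculation arrives at a 10.9 kcal/mol barrier at ωB97M-V/def2-TZVP//B3LYP-D3(BJ)/def2-SVP in the gas phase, in electronic energy, above the separated molecules. The blind forecast of 23.0 kcal/mol for the barrier in electronic energy above the separated molecules at ωB97M-V/def2-TZVP//B3LYP-D3(BJ)/def2-SVP in the gas phase came out 12.1 kcal/mol too high.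

From where else can the count begin? The two molecules also form a complex at the reactant end of the path. The same saddle point carries a 17.2 kcal/mol barrier at ωB97M-V/def2-TZVP//B3LYP-D3(BJ)/def2-SVP in the gas phase, in electronic energy, above the complex of the two partners. Counted from the complex of the two partners the barrier in electronic energy at B3LYP-D3(BJ)/def2-SVP in the gas phase is 8.9 kcal/mol higher than counted from the separated molecules. Keep basis-set superposition in mind: with a double-zeta basis, partners that sit close use each other's basis functions, so the complex and the saddle point both come out a few kcal/mol too low relative to the separated molecules.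

What do other levels make of the same geometries? The barrier in electronic energy above the separated molecules in the gas phase, always with the saddle point and the minima on both sides as optimised at B3LYP-D3(BJ)/def2-SVP, comes to 7.3 kcal/mol at B3LYP-D3(BJ)/def2-SVP, 10.5 kcal/mol at B3LYP-D3(BJ)/def2-TZVP, 10.6 kcal/mol at M06-2X/6-311+G(d,p) and 10.9 kcal/mol at ωB97M-V/def2-TZVP. Taken one at a time, set against B3LYP-D3(BJ)/def2-SVP, B3LYP-D3(BJ)/def2-TZVP//B3LYP-D3(BJ)/def2-SVP raises the barrier, counted from the separated molecules, by 3.2 kcal/mol; both barriers are in electronic energy in the gas phase. Likewise, set against B3LYP-D3(BJ)/def2-SVP, M06-2X/6-311+G(d,p)//B3LYP-D3(BJ)/def2-SVP raises the barrier, counted from the separated molecules, by 3.3 kcal/mol; both barriers are in electronic energy in the gas phase.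

Last comes the surrounding medium, treated as a continuum. Going from the gas phase to a conductor-like polarizable continuum model of acetonitrile at B3LYP-D3(BJ)/def2-SVP, in electronic energy, raises the barrier, counted from the separated molecules, by 1.7 kcal/mol. The second model of that solvent comes next: going from the gas phase to the SMD (solvation model based on density) continuum model of acetonitrile at B3LYP-D3(BJ)/def2-SVP, in electronic energy, raises the barrier, counted from the separated molecules, by 2.0 kcal/mol. The other solvent opens with Going from the gas phase to a conductor-like polarizable continuum model of toluene at B3LYP-D3(BJ)/def2-SVP, in electronic energy, moves the barrier, counted from the separated molecules, by 1.0 kcal/mol: the two values count as about the same. Its second model completes the set: going from the gas phase to the SMD (solvation model based on density) continuum model of toluene at B3LYP-D3(BJ)/def2-SVP, in electronic energy, raises the barrier, counted from the separated molecules, by 2.0 kcal/mol.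

Where does the step lead? On the energy of the whole change, the blind forecast of -36.0 kcal/mol for the reaction energy in electronic energy between the separate, relaxed molecules of the two sides at ωB97M-V/def2-TZVP//B3LYP-D3(BJ)/def2-SVP in the gas phase came out 26.2 kcal/mol too high. The step shows a -62.2 kcal/mol reaction energy at ωB97M-V/def2-TZVP//B3LYP-D3(BJ)/def2-SVP in the gas phase, in electronic energy, between the separate, relaxed molecules of the two sides. The path ends with a -55.9 kcal/mol reaction energy at ωB97M-V/def2-TZVP//B3LYP-D3(BJ)/def2-SVP in the gas phase, in electronic energy, between the minima at the two ends of the path. The calculation also has a -50.5 kcal/mol reaction energy at B3LYP-D3(BJ)/def2-SVP in the gas phase, in electronic energy, between the minima at the two ends of the path.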